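In the reactant `[H]/N=[C:6](\N)[C:3](=C)[CH2:7][O:9]O`, C3 is the inner carbon of a terminal alkene and carries two further groups: the amidine carbon C6, which bears an imine nitrogen and an amino group, and the methylene carbon C7. C7 is bonded to O9, the inner oxygen of a hydroperoxide group. The products are `C=[C:3]=[CH2:7]` and `[H]/N=[C:6](\N)[O:9]O`. Setting the two sides next to each other gives the list of changes. C6-O9 forms. C6-C3 breaks, and C7-O9 breaks. C7-C3 rises to a double bond, which leaves C3 as the central carbon of a three-carbon cumulene. The hydroperoxide group and the amidine carbon thus exchange partners, and the four reacting atoms C6, C3, C7 and O9 form a ring of four atoms at the transition state. Three questions are open. How long are the three forming and breaking bonds at the saddle point? Which of them has changed by the greatest share? How high is the barrier for such a four-membered arrangement?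

Bond orders (Wiberg, IAO basis) and IAO charges are ours, at B3LYP-D3(BJ)/def2-SVP on the geometries of the RGD1 data set. The saddle point and the energies are that set's own: electronic energies at B3LYP-D3/TZVP in the gas phase, each side as the set optimised it, each molecule on its own. The set assigned the saddle point to this reaction with a trained classifier, and it reports no path followed from it at a DFT level.

The optimised saddle point shows lengths of 1.58 Å for C6-O9 and 1.85 Å for C6-C3 and 2.01 Å for C7-O9 at the transition state. The bond orders tell how these distances translate into bonding: C6-O9 has made 67% of its change in bond order, and C7-O9 has made 65% of its change in bond order. For the two bonds to oxygen, at the transition state, C6-O9 and C7-O9 are about equally far along. The carbon-carbon bond to the amidine group comes next: C6-C3 has made 50% of its change in bond order at the transition state, and at the transition state, C6-O9 is further along than C6-C3. The bond that turns into the second double bond of the cumulene has a bond order of 1.36 for C7-C3 at the transition state. Over the whole set, on average the three forming and breaking bonds stand at 61% of their change in bond order, and the transition state is late. The energies remain. The calculation finds a barrier of 82.2 kcal/mol above the reactant. The two sides differ by a 29.8 kcal/mol reaction energy. The way back has a reverse barrier above the separate products that comes to 52.3 kcal/mol.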